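What did the forecaster have in hand, and what was missing? It had the two drawn structures, `C[O:4][C:2](=[O:5])[C:9](N)=[CH2:3]` and `C[O:4][CH2:3][C:9](N)=[C:2]=[O:5]`, the list of bonds that change, and the method to be used. It had no energy, no distance and no bond order. From the drawings anyone can read the following. The methoxy oxygen O4 sits on the ester carbon C2 in the reactant and on the former methylene carbon C3 in the product. O4-C2 breaks and C3-O4 forms. C3-C9 drops to a single bond, and C9-C2 rises to a double bond. The carbon C9 carries the amino group on both sides. The reacting atoms O4, C2, C9 and C3 form a ring of four atoms at the transition state.

How high did the climb look from there? The forecaster reasoned that a shift of this kind through so small a ring should be costly in itself. It also expected the trade of a conjugated ester for a ketene and an ether to cost energy. The forecaster thought, probably mistakenly, that the nitrogen lone pair on C9 would steady an acylium-like C2 as O4 departs with methoxide-like character; that lone pair donates towards C3 and is only cross-conjugated with C2. It reasoned that C3 would become an electrophilic end to which the oxygen could re-attach, and that this partly ionic character should ease the barrier. On geometry, the forecaster pictured the oxygen roughly midway between its two carbons. It expected the breaking bond to be stretched already and the forming bond to be not yet short, with the breaking one the shorter of the pair. The forecaster judged the position of the saddle point to be central.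

What has to be known first is where O4 stands at the saddle point. A reference for the new bond is a C3-O4 distance of 1.41 Å at the product end of the path. The optimised saddle point has a C3-O4 distance of 1.83 Å at the transition state. The forecast of 1.95 Å for C3-O4 was 0.12 Å too long, which counts as a hit. The old bond needs the same two points. It starts from an O4-C2 distance of 1.34 Å at the reactant end of the path, and at the top of the path the structure shows an O4-C2 distance of 1.67 Å at the transition state. On this second distance, the forecast of 1.85 Å for O4-C2 was 0.18 Å too long.

Distances alone do not tell how much bonding is left, so a convention is needed: the charges are IAO charges and the bond orders are of Wiberg's kind, in the IAO basis, at B3LYP-D3(BJ)/def2-SVP. By that measure the oxygen keeps an O4-C2 bond order of 0.59 at the transition state and already has a C3-O4 bond order of 0.53. How far has the exchange come? In the calculation, C3-O4 stands at 53% of its change in bond order, and O4-C2 stands at 46% of its change in bond order. Averaged, the two forming and breaking bonds have made 50% of their change in bond order on average. Does one bond wait for its partner on the way? Along the path C3-O4 and O4-C2 change together, and along the path the bonds change in one stage. As to where the saddle point lies, the blind forecast that the transition state would be central holds: the saddle point is central.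

The remaining question is the height, and an energy needs its terms stated: unless something else is named, an energy here is an electronic energy at M06-2X/def2-TZVP on geometries from B3LYP-D3(BJ)/def2-SVP in the gas phase, and a barrier is counted from the minimum at the reactant end of the path. Between the two ends the calculation finds a reaction energy of 37.1 kcal/mol in electronic energy between the minima at the two ends of the path at M06-2X/def2-TZVP//B3LYP-D3(BJ)/def2-SVP in the gas phase. The climb itself comes out as an 80.2 kcal/mol barrier in electronic energy above the minimum at the reactant end of the path at M06-2X/def2-TZVP//B3LYP-D3(BJ)/def2-SVP in the gas phase. The blind forecast of 50.0 kcal/mol for the barrier in electronic energy above the minimum at the reactant end of the path at M06-2X/def2-TZVP//B3LYP-D3(BJ)/def2-SVP in the gas phase was 30.2 kcal/mol too low.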